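The bonds to make and break are read from the labels in `O=c1o[cH:4][cH:6][cH:8][c:2]1Cl.CN(C)C(=O)[C:1]#[CH:3]>>CN(C)C(=O)[C:1]1=[CH:3][C@@H:4]2OC(=O)[C@@:2]1(Cl)[CH:8]=[CH:6]2`. The step drawn here, read from left to right, is a Diels-Alder reaction of a 2-pyrone with an alkyne. Two bonds form: C2-C1 and C4-C3. No link between two atoms is lost outright as drawn; what goes are a triple bond and two double bonds. The left side holds two molecules. One is a six-membered ring of five carbons and one oxygen, with a carbonyl group on the carbon beside that oxygen. Chlorine sits on C2, the ring carbon on the far side of the carbonyl carbon, and C2 is double-bonded to C8. C6 is double-bonded to C4, which carries a hydrogen and is bonded to the ring oxygen. The other molecule is a terminal alkyne: C1 carries a dimethylamide group through its carbonyl carbon, and C3 carries a hydrogen. C2-C8 drops to a single bond. C6-C4 drops to a single bond. C8-C6 rises to a double bond. C1-C3, triple on the left, is a double bond on the right. The right side holds one molecule, a bridged bicyclic lactone. C2 and C4 are its bridgeheads, joined by three bridges of two atoms each: C1 and C3, C8 and C6, and the carbonyl carbon and the ring oxygen. C2 bears chlorine and no hydrogen, and C4 bears one hydrogen. The carbon with the dimethylamide group is bonded to the carbon with the chlorine. Both bridgeheads are drawn as stereocentres. The comparison is of electronic energies in the gas phase; by reaction energy is meant the difference between the separate, relaxed molecules of the two sides; one set of geometries, optimised at B3LYP-D3(BJ)/def2-SVP, serves both levels. This step's reaction energy reads -37.6 kcal/mol at B3LYP-D3(BJ)/def2-SVP and -39.9 kcal/mol at ωB97M-V/def2-TZVP: the reaction energy shifts by -2.3 kcal/mol. Among the 389 steps counted for this class, the shift has its median at -2.1 kcal/mol; -3.2 kcal/mol to -1.2 kcal/mol holds eight of ten; this step is among those counted and lies inside that span. As to a further step of the class, take 2.1 kcal/mol off its reaction energy at B3LYP-D3(BJ)/def2-SVP to estimate the one at ωB97M-V/def2-TZVP, usually to within 1.1 kcal/mol, that span's farthest reach from its median; the margin tells how well the one level can stand in for the other in this class, not how accurate either is. Worked on this step, -37.6 kcal/mol less 2.1 kcal/mol makes -39.7 kcal/mol; the value computed at ωB97M-V/def2-TZVP is -39.9 kcal/mol; the difference, 0.2 kcal/mol, is inside the margin.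

How often such an estimate holds was counted on some computed cases of the class; for further cases it may hold less often.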